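Start with what you can read off the drawing, the groups on and next to the reacting atoms: `O=c1o[cH:8][c:2](-c2ccccc2)[cH:5][cH:4]1.FC(F)(F)[C:1]#[CH:9]>>O=C1O[C@@H:8]2[C:2](c3ccccc3)=[CH:5][C@H:4]1[C:1](C(F)(F)F)=[CH:9]2`. What sits on the ring? C8 carries one hydrogen and is bonded to the ring oxygen, C4 carries one hydrogen and is bonded to the carbonyl carbon, and the phenyl group stands on C2, the neighbour of C8. And on the other partner? C1 bears the trifluoromethyl group, and C9 bears one hydrogen. As drawn, from left to right, this step is a Diels-Alder reaction of a 2-pyrone with an alkyne.

What do you have on each side? The left side holds two molecules. The pyrone is a six-membered ring of five carbons and one oxygen, with the carbonyl group on a carbon beside that oxygen. Its partner is an alkyne three carbons long, counting the carbon of the trifluoromethyl group. The right side holds one molecule, a bridged bicycle.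

Which bonds are new? C4-C1 forms, and C8-C9 forms. Does anything break? No bond breaks. What changes besides? C4-C5 drops to a single bond, C2-C8 drops to a single bond, and C5-C2 rises to a double bond. C1-C9, a triple bond on the left, is a double bond on the right. How is the product built? C4 and C8 are its bridgeheads, and three bridges of two atoms each join them: the carbonyl carbon with the ring oxygen, C5 with C2, and C1 with C9.

All energies are electronic energies in the gas phase; both levels are run on one set of geometries, from B3LYP-D3(BJ)/def2-SVP; by reaction energy is meant the difference between the separate, relaxed molecules of the two sides. This step's reaction energy reads -46.4 kcal/mol at B3LYP-D3(BJ)/def2-SVP and -39.2 kcal/mol at B3LYP-D3(BJ)/def2-TZVP: a shift of +7.2 kcal/mol. For this class (389 counted steps), the shift has a median of +7.0 kcal/mol, eight of ten from +6.3 kcal/mol to +8.0 kcal/mol; this step is among those counted and lies inside that span. On a further step of the class, the reaction energy at B3LYP-D3(BJ)/def2-TZVP is estimated as the one at B3LYP-D3(BJ)/def2-SVP plus 7.0 kcal/mol, allowing 1.0 kcal/mol, as far as that span reaches from the median; it is the shift's spread that the margin measures: how near either level comes to the true value is another matter. Applied to this step, the rule turns -46.4 kcal/mol into -39.4 kcal/mol (plus 7.0 kcal/mol); the calculation at B3LYP-D3(BJ)/def2-TZVP has -39.2 kcal/mol, 0.2 kcal/mol away, inside the margin. With the geometries unchanged, a better level, ωB97M-V/def2-TZVP, gives this step a reaction energy of -47.9 kcal/mol.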